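On the left of `CC(=O)/[CH:4]=[N+:6](/C)[O-:1].FC(F)(F)OC[C:7]#[CH:2]>>CC(=O)[C@H:4]1[N:6](C)[O:1][CH:2]=[C:7]1COC(F)(F)F`, an acetyl group sits on C4 of the nitrone and a methyl group sits on N6, and O1 bears the formal negative charge beside the formally positive N6. In the alkyne, C2 bears a hydrogen, while C7 bears a methylene group that leads through an oxygen atom to the trifluoromethyl group. Two bonds form, C4-C7 and O1-C2, and they close a five-membered ring of C4, N6, O1, C2 and C7 in the product. C4-N6 drops to a single bond, and the triple bond C7-C2 is drawn as a double bond on the right.

As drawn, from left to right, this step is a 1,3-dipolar cycloaddition of a nitrone to an alkyne.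

The saddle point and the minima on both sides were optimised at B3LYP-D3(BJ)/def2-SVP in the gas phase, and each other level discussed here is a single point on those optimised structures. At the saddle point the reacting atoms C4, N6, O1, C2 and C7 form a ring, and the carbonyl group on C4 is s-trans. What remains open is numerical. How high is the barrier at the level of the geometry? What do the single points give for this saddle point? How far does each of them stand from the geometry's own level?

Unless something else is named, an energy here is an electronic energy at B3LYP-D3(BJ)/def2-SVP in the gas phase and a barrier is counted from the separated molecules. The optimised structures themselves yield a barrier that comes to 3.9 kcal/mol in electronic energy above the separated molecules at B3LYP-D3(BJ)/def2-SVP in the gas phase. A first single point returns a barrier that comes to 12.6 kcal/mol in electronic energy above the separated molecules at B3LYP/6-31G(d)//B3LYP-D3(BJ)/def2-SVP in the gas phase. A second single point arrives at a barrier that comes to 7.8 kcal/mol in electronic energy above the separated molecules at PBE0-D3(BJ)/def2-TZVP//B3LYP-D3(BJ)/def2-SVP in the gas phase.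

Now the reaction energies. For the whole step, the optimised structures yield a reaction energy of -52.6 kcal/mol in electronic energy between the separate, relaxed molecules of the two sides at B3LYP-D3(BJ)/def2-SVP in the gas phase. The first single point returns a reaction energy of -45.6 kcal/mol in electronic energy between the separate, relaxed molecules of the two sides at B3LYP/6-31G(d)//B3LYP-D3(BJ)/def2-SVP in the gas phase. The second arrives at a reaction energy of -53.3 kcal/mol in electronic energy between the separate, relaxed molecules of the two sides at PBE0-D3(BJ)/def2-TZVP//B3LYP-D3(BJ)/def2-SVP in the gas phase.

What separates each single point from the geometry's own level at the saddle point? Set against B3LYP-D3(BJ)/def2-SVP, B3LYP/6-31G(d)//B3LYP-D3(BJ)/def2-SVP raises the barrier, counted from the separated molecules, by 8.7 kcal/mol; both barriers are in electronic energy in the gas phase. Next, set against B3LYP-D3(BJ)/def2-SVP, PBE0-D3(BJ)/def2-TZVP//B3LYP-D3(BJ)/def2-SVP raises the barrier, counted from the separated molecules, by 3.9 kcal/mol; both barriers are in electronic energy in the gas phase.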